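In `[CH3:7][OH:3].COC(C/[CH:5]=[N:4]/C)OC>>[CH2:7]=[O:3].COC(C[CH2:5][NH:4]C)OC`, C7 of the alcohol bears three hydrogens, H7 among them, and O3, and O3 bears H3. The reacting atoms of the imine are C5 and N4, joined by a double bond: C5 bears one hydrogen and a methylene group, and N4 bears a methyl group. The methylene group joins C5 to an acetal carbon that bears two methoxy groups and one hydrogen.

The step drawn here, read from left to right, is an uncatalysed transfer of two hydrogens from an alcohol to an imine.

What are the two molecules? The alcohol is methanol, `CO`. The imine, `C/N=C/CC(OC)OC`, is a chain of three carbons with the carbon-nitrogen double bond at one end and the acetal carbon at the other.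

Which bonds are lost on the side of the alcohol? There are two: H7-C7 breaks, and O3-H3 breaks. Both hydrogens that the alcohol gives up are now accounted for by the two bonds on the other side. C7-O3 rises to a double bond.

Which bonds are made on the side of the imine? There are two here as well: H7-C5 forms, and H3-N4 forms. C5-N4 drops to a single bond. The hydrogen taken from carbon ends on carbon, and the hydrogen taken from oxygen ends on nitrogen.

Which atoms stand outside these changes? The methyl group on N4, the methylene group and the acetal carbon with its two methoxy groups keep all their bonds.

What is new in the products? C7 and O3 now form formaldehyde, `[CH2:7]=[O:3]`. The imine has become the secondary amine `C[NH:4][CH2:5]CC(OC)OC`, where C5 bears the former H7 and N4 bears the former H3.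

Counted from the separated molecules; in this class two molecules meet at the saddle point; all at B3LYP-D3(BJ)/def2-SVP in the gas phase, the geometries and harmonic frequencies too. Added here is the change in zero-point energy, the energy that a molecule's vibrations keep even at absolute zero. A correction of -1.2 kcal/mol leads from 18.6 kcal/mol in electronic energy to 17.4 kcal/mol with zero-point energy. Over 76 counted reactions of the class: a median of -1.3 kcal/mol, -2.0 kcal/mol to -0.7 kcal/mol for four in five. Taking 1.3 kcal/mol off the electronic barrier of each of these reactions gave the one with zero-point energy to within 0.7 kcal/mol in at least four cases in five: the margin to keep. Here: 17.3 kcal/mol with the median correction, 17.4 kcal/mol by the calculation: 0.1 kcal/mol apart, inside the margin. B3LYP-D3(BJ)/def2-SVP puts this step's electronic barrier too low: on the same geometries ωB97M-V/def2-TZVP gives 29.2 kcal/mol.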